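Look at the two molecules before anything else. In `CC[C:1](C)=[N+:7]=[N-:4]` the carbon C1 carries an ethyl group and a methyl group, and it is joined to N7, which in turn is joined to the terminal nitrogen N4. As drawn, N7 has the positive formal charge and N4 the negative one. In `NC(=O)[CH:5]=[CH2:2]` you find a carbon-carbon double bond between C5 and C2. C5 bears the primary amide group; C2 is a plain methylene end.

What has to happen to reach `CC[C@:1]1(C)[N:7]=[N:4][CH2:2][C@@H:5]1C(N)=O`? Two bonds form: C1-C5 is a new bond, and N4-C2 is a new bond as well. C1-N7 drops to a single bond, and C5-C2 drops to a single bond too. The product as drawn is a five-membered ring, and the amide-bearing carbon C5 ends up next to the carbon that holds ethyl and methyl. At the saddle point the reacting atoms form a ring of five atoms, and the amide's carbonyl group is s-trans to the reacting C5-C2 double bond.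

Now you need an energy, and with it a convention: the level is B3LYP-D3(BJ)/def2-SVP in the gas phase and the energies are given in electronic energy, unless something else is named; a barrier is counted from the separated molecules. The saddle point and the minima on both sides were optimised at B3LYP-D3(BJ)/def2-SVP; the other two levels are single points on those geometries.

Here are the open questions. How high is the barrier for this step? And what does the number do when you keep the structures and change the level?

Take the shifts, one level after another. With the Minnesota level as the target, going from B3LYP-D3(BJ)/def2-SVP to M06-2X/6-31G(d)//B3LYP-D3(BJ)/def2-SVP, in electronic energy in the gas phase, raises the barrier, counted from the separated molecules, by 1.2 kcal/mol. With the other hybrid as the target, going from B3LYP-D3(BJ)/def2-SVP to PBE0-D3(BJ)/def2-SVP//B3LYP-D3(BJ)/def2-SVP, in electronic energy in the gas phase, moves the barrier, counted from the separated molecules, by 0.8 kcal/mol, which counts as about the same.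

And the barriers themselves, in that same order of levels? For this cycloaddition, the barrier in electronic energy above the separated molecules in the gas phase, always with the saddle point and the minima on both sides as optimised at B3LYP-D3(BJ)/def2-SVP, comes to 3.9 kcal/mol at B3LYP-D3(BJ)/def2-SVP, 5.0 kcal/mol at M06-2X/6-31G(d) and 3.1 kcal/mol at PBE0-D3(BJ)/def2-SVP.

What about the reaction energy, from the two separate reactants to the ring product? At the geometry's own level you get a -36.5 kcal/mol reaction energy in electronic energy between the separate, relaxed molecules of the two sides at B3LYP-D3(BJ)/def2-SVP in the gas phase. The second level yields a -45.5 kcal/mol reaction energy in electronic energy between the separate, relaxed molecules of the two sides at M06-2X/6-31G(d)//B3LYP-D3(BJ)/def2-SVP in the gas phase. The third level yields a -44.7 kcal/mol reaction energy in electronic energy between the separate, relaxed molecules of the two sides at PBE0-D3(BJ)/def2-SVP//B3LYP-D3(BJ)/def2-SVP in the gas phase.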